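The bonds to be made and broken are read from the reaction as drawn: `C/[N:4]=[N+:8](\C)[N-:2]c1ccccc1.C[C:7]#[CH:9]>>C[N:4]1[N:8](C)[N:2](c2ccccc2)[CH:9]=[C:7]1C`. The step drawn here, read from left to right, is a 1,3-dipolar cycloaddition of an azimine to an alkyne. Two bonds form, N4-C7 and N2-C9, and each is a new link between the two molecules. No bond breaks outright in the drawing: the other bonds that change stay between the same pairs of atoms. N4-N8 is a double bond in the azimine `C/[N:4]=[N+:8](\C)[N-:2]c1ccccc1` and drops to a single bond in the product `C[C:7]1=[CH:9][N:2](c2ccccc2)[N:8](C)[N:4]1C`. C7-C9 is the triple bond of the alkyne `C#CC` and stands as a double bond in the product. N8-N2 is drawn as a single bond on both sides of the arrow, and the drawing alone shows no change in it.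

The azimine is a chain of three nitrogen atoms, N4, N8 and N2, and the two ends of this chain are the atoms that take up the new bonds. N8, the middle atom, carries a positive formal charge, N2 carries a negative one, and N4 is formally neutral. In the product all three nitrogen atoms are drawn neutral, and each has three single bonds.

The reacting atoms carry different groups. N4 bears a methyl group, and N8 bears a methyl group as well. N2 bears a phenyl group, attached through one of its ring carbon atoms. On the alkyne, C7 bears a methyl group, while C9 is the terminal carbon and bears a hydrogen atom. The step as drawn therefore joins the methyl-bearing N4 to the methyl-bearing C7, and the phenyl-bearing N2 to the terminal C9. In the product, N4, N8, N2, C9 and C7 are closed into a ring, with the methyl group of C7 next to the methyl-bearing N4 and the hydrogen atom of C9 next to the phenyl-bearing N2. The phenyl ring on N2 keeps its six carbon atoms and has no bond on the list of changes. At the saddle point the reacting atoms form a ring of five atoms. How far a bond has come means the share that it has made of its change in Wiberg bond order between the path's two ends; energies are electronic, at B3LYP-D3(BJ)/def2-SVP, in the gas phase, counted from the complex of the two partners. The barrier comes to 19.3 kcal/mol, the reaction energy to -50.1 kcal/mol. The saddle point in numbers: N4-C7 2.21 Å (bond order 0.31) and N2-C9 2.12 Å (bond order 0.34). There the two forming bonds have come 31% of their way on the mean; in its class, 158 steps computed alike, the median is 30% and eight of ten lie between 28% and 32%: this step lies at the upper edge of that span, within a point of its end. Halved at the median of their reaction energies, -51.5 kcal/mol, these steps show a median of 29% at the saddle points of the more downhill half and of 30% in the other half: within a point of each other: in this class the two halves do not part; this step is of the less downhill half. Three classes computed alike, in the order of their median reaction energies, each with that median and with the median of how far the bonds have come at its saddle points: this step's own class, 158 steps: -51.5 kcal/mol, 30%; 209 steps of the kind a four-electron ring opening of a 2H-oxete: -27.6 kcal/mol, 48%; 71 steps of the kind a 1,3-dipolar cycloaddition of nitrous oxide to an alkene: +0.9 kcal/mol, 42%. Within 2 points of the median of this step's class: there lie eight of ten or more of its steps, and so much a next step of the class has to allow for. At the more reliable ωB97M-V/def2-TZVP the median reaction energy for the 1,3-dipolar cycloaddition of nitrous oxide to an alkene would be about -5 kcal/mol in place of +0.9 kcal/mol, so over half of the steps counted for it are downhill, not uphill.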